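The question: for the step `C=CC[N:7]=[N+:4]=[N-:9].C1COC([C:8]#[CH:6])O1>>C=CC[n:7]1[n:4][n:9][c:8](C2OCCO2)[cH:6]1`, what does the saddle point look like and how high is its barrier?

The forecaster could see the two structures, the bonds that change, the level and the medium, and it could see no number of the calculation. As drawn, from left to right, this step is a 1,3-dipolar cycloaddition of an azide to an alkyne. Partner A is `C=CC[N:7]=[N+:4]=[N-:9]`, which bears N4, N7 and N9, and partner B is `[CH:6]#[C:8]C1OCCO1`, which bears C6 and C8.

Read from the drawing, N7 carries the allyl group and sits at one end of the azide, N4 stands in the middle, and N9 sits at the other end with its formal negative charge. C6 is the terminal alkyne carbon with its hydrogen. C8 is the internal alkyne carbon, joined to a five-membered ring with two oxygen atoms. C6-C8 is drawn as a triple bond, and N7-N4 and N4-N9 are drawn as double bonds. The two bonds N7-C6 and N9-C8 must form. The product `C=CCn1cc(C2OCCO2)nn1` holds a new five-membered ring with three nitrogen atoms. The allyl double bond and the oxygen-bearing ring stay as drawn.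

The forecaster reasoned that the allyl group would act as a plain alkyl substituent. It thought that the two oxygen atoms of the acetal ring would make C6 mildly electrophilic. The forecaster expected N7 to carry the more nucleophilic character and to attack C6. N7-C6 should therefore be the shorter forming bond at the transition state. N9-C8 should be the longer one, with the acetal ring on C8 in its way. The forecaster judged that both bonds would remain long. The forecaster argued that the step would have no catalyst and no strong push-pull activation to lower its barrier. Counting from a weakly bound complex should add a little more. With long forming bonds, moderate distortion of both partners and a large release of energy on closing the ring, the transition state should be central.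

The answer begins at the saddle point itself. It carries a single imaginary frequency of 403i cm-1, and the path has a single stage. Starting from the substituted nitrogen, the optimised structure has N7-C6 measuring 2.19 Å at the transition state. The forecast of 2.12 Å for N7-C6 came out 0.07 Å too short, which counts as a hit. At the other end of the azide, the calculation has N9-C8 measuring 2.18 Å. The forecast of 2.28 Å for N9-C8 came out 0.10 Å too long, which counts as a hit. The finished ring then has N7-C6 measuring 1.36 Å at the product end of the path and N9-C8 measuring 1.36 Å. The motion across the barrier involves both new contacts. N7-C6 makes up 40% of the stretching of the two forming bonds in the imaginary mode, and N9-C8 makes up 60% of the stretching of the two forming bonds in the imaginary mode.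

What remains for the geometry is the bonding within it. By bond order is meant the Wiberg bond order in the IAO basis, by charge the IAO charge, at B3LYP-D3(BJ)/def2-SVP. The two new bonds carry a bond order of 0.28 for N7-C6 at the transition state and a bond order of 0.29 for N9-C8. The old frame of azide and alkyne carries a bond order of 1.46 for N7-N4, a bond order of 2.12 for N4-N9 and a bond order of 2.55 for C6-C8. Measured along each forming bond's own course, N7-C6 stands at 22% of its change in bond order, and N9-C8 stands at 21% of its change in bond order. On average the two forming bonds stand at 21% of their change in bond order. On the place of the saddle point along the path, the blind forecast that the transition state would be central does not hold: the saddle point is early.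

Two further readings describe the electrons. Between the molecules, the transition state has a net charge of 0.01 e on partner A at the transition state and a net charge of -0.01 e on partner B at the transition state. On the orbital side, the calculation has the HOMO of partner A at -7.1 eV at B3LYP-D3(BJ)/def2-SVP and the LUMO of partner A at -0.8 eV at B3LYP-D3(BJ)/def2-SVP. Beside them stand the HOMO of partner B at -7.3 eV at B3LYP-D3(BJ)/def2-SVP and the LUMO of partner B at 0.6 eV at B3LYP-D3(BJ)/def2-SVP. The gap from the HOMO of partner B to the LUMO of partner A at B3LYP-D3(BJ)/def2-SVP, 6.5 eV, is smaller than the gap from the HOMO of partner A to the LUMO of partner B at B3LYP-D3(BJ)/def2-SVP, 7.7 eV.

The energy of the step comes next. Unless something else is named, an energy here is an electronic energy at ωB97M-V/def2-TZVP on geometries from B3LYP-D3(BJ)/def2-SVP in the gas phase and a barrier is counted from the complex of the two partners. Across the whole step the calculation has a reaction energy that comes to -74.0 kcal/mol between the minima at the two ends of the path, in electronic energy at ωB97M-V/def2-TZVP//B3LYP-D3(BJ)/def2-SVP in the gas phase. The climb to the saddle point comes out as a barrier that comes to 21.9 kcal/mol above the complex of the two partners, in electronic energy at ωB97M-V/def2-TZVP//B3LYP-D3(BJ)/def2-SVP in the gas phase. The blind forecast of 25.5 kcal/mol for the barrier in electronic energy above the complex of the two partners at ωB97M-V/def2-TZVP//B3LYP-D3(BJ)/def2-SVP in the gas phase came out 3.6 kcal/mol too high.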